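The bonds to be made and broken are read from the two sides of `C[C:1]#[N+:5][N-:6]/[C:7](C)=[N:3]/Cc1ccccc1>>C[c:1]1[n:5][n:6][c:7](C)[n:3]1Cc1ccccc1`. The step drawn here, read from left to right, is a ring closure of an N-imidoyl nitrile imine to a 4H-1,2,4-triazole. C1-N3 is the one bond that forms, and no bond breaks. In the reactant `C[C:1]#[N+:5][N-:6]/[C:7](C)=[N:3]/Cc1ccccc1`, an open chain, C1 carries a methyl group and a triple bond to N5. N5 bears the formal positive charge and a single bond to N6, and N6 bears the formal negative charge and a single bond to C7. C7 carries the second methyl group and a double bond to N3, and N3 carries the benzyl group. The new bond joins C1 to this benzyl-bearing nitrogen. C1-N5 is drawn as a double bond in the product `C[c:1]1[n:5][n:6][c:7](C)[n:3]1Cc1ccccc1`, N6-C7 rises to a double bond, and C7-N3 drops to a single bond. The product is a neutral five-membered ring with no formal charges, and N3 in it has three single bonds, to C1, to C7 and to the benzyl methylene carbon. Nothing was optimised in a solvent model: the gas-phase geometries are kept, and the energy in such a model is computed on them as they are; a barrier is counted from the reactant at its lowest located minimum; one level serves throughout, B3LYP-D3(BJ)/def2-SVP, and the energies are electronic. This step has a barrier of 5.1 kcal/mol in the gas phase and one of 5.9 kcal/mol in a conductor-like polarizable continuum model of acetonitrile, a shift of +0.8 kcal/mol with the change of medium. Taking the 44 counted steps of the class together, eight of ten shifts lie from +0.3 kcal/mol to +1.4 kcal/mol, around a median of +0.9 kcal/mol; this step belongs to those counted and lies within that span. Where a further step of this class comes in, its barrier in the gas phase plus 0.9 kcal/mol stands for the one in the conductor-like model of acetonitrile, in most cases within 0.6 kcal/mol, the farthest that the span runs from its median; such a margin leaves the continuum model's own error aside; more than half of the median shift is margin here (0.6 kcal/mol of 0.9 kcal/mol): the direction carries to a further step, the size much less so. Carried out on this step, the rule gives 5.1 kcal/mol plus 0.9 kcal/mol, that is 6.0 kcal/mol; in the conductor-like model of acetonitrile the calculation finds 5.9 kcal/mol, and that leaves 0.1 kcal/mol, inside the margin; the barrier in the gas phase, left as it is, lies 0.8 kcal/mol from the value computed in the conductor-like model of acetonitrile.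

How often such an estimate holds was counted on some computed cases of the class; for further cases it may hold less often.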